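Two groups sit on the reacting atoms of `C[n:9]1[n:5][n:3][c:4](-c2ccccc2C2CC2)[n:8]1>>C[N-:9][N+:8]#[C:4]c1ccccc1C1CC1.[N:5]#[N:3]`: a methyl group on N9 and, on C4, a phenyl ring with a cyclopropyl group on the ortho carbon. The step drawn here, read from left to right, is a loss of dinitrogen from a 2,5-disubstituted tetrazole to a nitrile imine. The reactant `C[n:9]1[n:5][n:3][c:4](-c2ccccc2C2CC2)[n:8]1` holds a five-membered ring of four nitrogen atoms and one carbon atom, linked in the order N9, N5, N3, C4, N8 and back to N9. C4 is the only ring carbon, with N3 and N8 as its two ring neighbours. N9 is the only ring nitrogen with a substituent, and its two ring neighbours are N5 and N8. N3, N5 and N8 each bear no group at all, and the three of them are bonded to ring atoms alone. The aryl group consists of a six-membered carbon ring joined to C4 through one carbon; the adjacent carbon of that ring carries the three-membered cyclopropyl ring. Two ring bonds break, C4-N3 and N9-N5. Their loss divides the ring into two fragments: N5 with N3, and N9 with N8 and C4. N5-N3 rises to a triple bond, and this pair of atoms is the dinitrogen `N#N`. In the other product, `C[N-:9][N+:8]#[C:4]c1ccccc1C1CC1`, C4-N8 rises to a triple bond, N8 carries a formal positive charge, and N9, still bonded to N8 and to its methyl group, carries a formal negative charge. C4 keeps the aryl group as its other neighbour. The phenyl ring, the cyclopropyl ring and the methyl group keep all their bonds, and no hydrogen atom changes place. Counted from the reactant at its lowest located minimum; in this class one molecule passes through the saddle point; all at B3LYP-D3(BJ)/def2-SVP in the gas phase, the geometries and harmonic frequencies too. The energy that vibrations keep at absolute zero, the zero-point energy, differs between starting point and saddle point: that difference is added. This reaction's barrier: 42.8 kcal/mol in electronic energy, 39.2 kcal/mol with zero-point energy; the correction is -3.6 kcal/mol. Four in five of 197 counted reactions of the class show a correction from -3.9 kcal/mol to -3.6 kcal/mol, median -3.7 kcal/mol. Among these reactions a correction of -3.7 kcal/mol brought the electronic barrier to the one with zero-point energy, within a margin of 0.2 kcal/mol, in at least four cases in five. What the median correction gives here, 39.1 kcal/mol, misses the computed 39.2 kcal/mol by 0.1 kcal/mol: inside the margin.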